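`CC(=O)[N-:1][N+:4](C)=[CH2:9].c1coc([C:7]#[CH:5])c1`

An acetyl group sits on N1, which carries the negative charge. A methyl group sits on N4, which carries the positive charge and is doubly bonded to the methylene carbon C9. On the alkyne, C7 bears a furan ring and C5 bears a hydrogen. The reaction as drawn is `CC(=O)[N-:1][N+:4](C)=[CH2:9].c1coc([C:7]#[CH:5])c1>>CC(=O)[N:1]1[N:4](C)[CH2:9][CH:5]=[C:7]1c1ccco1`.

As drawn, from left to right, this step is a 1,3-dipolar cycloaddition of an azomethine imine to an alkyne.

Two bonds form, C9-C5 and N1-C7. C9-N4 drops to a single bond. C5-C7 is drawn triple on one side and double on the other. The product holds a five-membered ring.

How high should the climb be? The forecaster judged that the furan ring would be a mild donor and would not strongly speed the reaction. The forecaster reasoned that the acetyl group would stabilise the dipole and would cost some reactivity. The forecaster inferred its barrier from these two effects.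

How far down should the product lie? The forecaster reasoned that pi bonds would give way to sigma bonds and that the product would gain enamide and furyl conjugation. It expected the loss of the dipole's acyl stabilisation to temper that a little.

What does the saddle point cost? The level is ωB97M-V/def2-TZVP//B3LYP-D3(BJ)/def2-SVP in the gas phase, the energies are given in electronic energy and a barrier is counted from the separated molecules, unless something else is named. The calculation gives a barrier of 11.6 kcal/mol at ωB97M-V/def2-TZVP//B3LYP-D3(BJ)/def2-SVP in the gas phase, in electronic energy, above the separated molecules. The blind forecast of 17.0 kcal/mol for the barrier in electronic energy above the separated molecules at ωB97M-V/def2-TZVP//B3LYP-D3(BJ)/def2-SVP in the gas phase came out 5.4 kcal/mol too high.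

What happens to that number when the kind of energy changes? The first step along the ladder brings a barrier of 12.3 kcal/mol at ωB97M-V/def2-TZVP//B3LYP-D3(BJ)/def2-SVP in the gas phase, in electronic energy with zero-point energy, above the separated molecules. The ladder goes on with a barrier of 12.0 kcal/mol at ωB97M-V/def2-TZVP//B3LYP-D3(BJ)/def2-SVP in the gas phase, in enthalpy, above the separated molecules. The next rung is a barrier of 25.1 kcal/mol at ωB97M-V/def2-TZVP//B3LYP-D3(BJ)/def2-SVP in the gas phase, in free energy (harmonic, 1 atm), above the separated molecules.

The treatment of low modes after Grimme lets each vibration's entropy lie between that of a harmonic oscillator and that of a free rotor, closer to the rotor the softer the vibration, while zero-point energy and enthalpy stay harmonic. That treatment gives a barrier of 25.8 kcal/mol at ωB97M-V/def2-TZVP//B3LYP-D3(BJ)/def2-SVP in the gas phase, in free energy (low modes after Grimme, 1 atm), above the separated molecules. The standard state is the remaining choice, and it brings a barrier of 23.2 kcal/mol at ωB97M-V/def2-TZVP//B3LYP-D3(BJ)/def2-SVP in the gas phase, in free energy (harmonic, 1 M), above the separated molecules. Its partner with the treated low modes is a barrier of 24.0 kcal/mol at ωB97M-V/def2-TZVP//B3LYP-D3(BJ)/def2-SVP in the gas phase, in free energy (low modes after Grimme, 1 M), above the separated molecules.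

From where is the climb counted? So far every count began from the separated molecules. The partners can also meet and settle at the reactant end of the path, and the climb then comes to a barrier of 13.1 kcal/mol at ωB97M-V/def2-TZVP//B3LYP-D3(BJ)/def2-SVP in the gas phase, in electronic energy, above the complex of the two partners. The same zero yields a barrier of 16.4 kcal/mol at ωB97M-V/def2-TZVP//B3LYP-D3(BJ)/def2-SVP in the gas phase, in free energy (harmonic, 1 atm), above the complex of the two partners.

How far apart do the two zeros lie? Counted from the complex of the two partners the barrier in electronic energy at B3LYP-D3(BJ)/def2-SVP in the gas phase is 4.3 kcal/mol higher than counted from the separated molecules. The depth of the complex is no sharp number here: in a double-zeta basis close partners borrow each other's basis functions, and that lowers both the complex and the transition state by a few kcal/mol against the separated molecules.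

Where does the step lead? The optimised path has a reaction energy of -55.7 kcal/mol at B3LYP-D3(BJ)/def2-SVP in the gas phase, in electronic energy, between the minima at the two ends of the path. The final energies give a reaction energy of -57.9 kcal/mol at ωB97M-V/def2-TZVP//B3LYP-D3(BJ)/def2-SVP in the gas phase, in electronic energy, between the minima at the two ends of the path. The count ends with a reaction energy of -63.0 kcal/mol at ωB97M-V/def2-TZVP//B3LYP-D3(BJ)/def2-SVP in the gas phase, in electronic energy, between the separate, relaxed molecules of the two sides. The blind forecast of -45.0 kcal/mol for the reaction energy in electronic energy between the separate, relaxed molecules of the two sides at ωB97M-V/def2-TZVP//B3LYP-D3(BJ)/def2-SVP in the gas phase came out 18.0 kcal/mol too high.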